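`Cl[c:1]1o[cH:2][cH:3][cH:9]1.FC[CH:5]=[O:6]`

The chlorofuran `Cl[c:1]1[cH:9][cH:3][cH:2]o1` carries chlorine on C1 and hydrogen on C2, the two ring carbons bound to the ring oxygen. Its partner in the fluoro member is an aldehyde whose carbonyl carbon C5 is bound to O6, to hydrogen and to a methylene carbon, and that methylene carbon carries a fluorine. The whole step is drawn as `Cl[c:1]1o[cH:2][cH:3][cH:9]1.FC[CH:5]=[O:6]>>FC[C@H:5]1[C@@H:2]2O[C@@:1](Cl)([CH:9]=[CH:3]2)[O:6]1`. Two bonds form, C2-C5 and C1-O6. C5-O6 drops to a single bond, C2-C3 and C9-C1 drop to single bonds, and C3-C9 rises to a double bond. The product has C1 bound to chlorine, to the former ring oxygen, to O6 and to C9.

The difluoromethyl member keeps the chlorofuran and takes the aldehyde `FC(F)C[CH:5]=[O:6]`. Its difluoromethyl group replaces the fluorine on the methylene carbon. The change therefore stands on the carbon next to C5, an atom that gains a bond, and no reacting atom carries it directly. What does this exchange do to the barrier? What happens at the two new bonds, and where does the step end?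

For the energies, what follows is electronic energy at ωB97M-V/def2-TZVP on geometries from B3LYP-D3(BJ)/def2-SVP in the gas phase, with each barrier counted from the separated molecules, wherever nothing else is named. Each member's transition state is the endo one; the exo paths are not compared here. Going from the fluoro member to the difluoromethyl member raises the barrier in electronic energy above the separated molecules at ωB97M-V/def2-TZVP//B3LYP-D3(BJ)/def2-SVP in the gas phase by 3.2 kcal/mol, from 20.1 kcal/mol to 23.3 kcal/mol.

For the transition states, by bond order is meant the Wiberg bond order in the IAO basis, by charge the IAO charge, at B3LYP-D3(BJ)/def2-SVP. C5 is the reacting atom on the side of the change. The bonds to ask about are therefore C2-C5, then C1-O6. Which of the two has come further in each member? At the transition state of the fluoro member, C2-C5 is further along than C1-O6, and at the transition state of the difluoromethyl member, C1-O6 is less advanced than C2-C5. As for the position along the path, the transition state is central in both members. Set side by side, the two members are about the same in the mean share of their change in bond order that the two forming bonds have made, the charge on C2, the charge on C1, the charge on C5, the charge on O6 and the synchronicity, all at the transition state.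

The step ends at the two-ring product of each member, and there the reaction energy in electronic energy between the separate, relaxed molecules of the two sides at ωB97M-V/def2-TZVP//B3LYP-D3(BJ)/def2-SVP in the gas phase for the fluoro member, -2.9 kcal/mol, and that for the difluoromethyl member, -2.8 kcal/mol, are about the same. Counted with the method that supplied the geometries, the barrier in electronic energy above the separated molecules at B3LYP-D3(BJ)/def2-SVP in the gas phase for the fluoro member, 17.9 kcal/mol, is lower than that for the difluoromethyl member, 20.5 kcal/mol.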